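The question: in `[H]/N=C/[C:2](=C)[N+:5]#[C-:3]>>[H]/N=C/[C:2](=C)[C:3]#[N:5]`, which bonds change, and what does the barrier of this step say for a next step of its class? C2-C3 has to form and C2-N5 has to break. The class of this step gathers steps that start from one molecule, drawn from a public data set and recomputed alike, in each of which, as here, a carbon-carbon bond forms and a carbon-nitrogen bond breaks. Membership goes by the changing bonds and by which of them share an atom, not by what else the molecule bears; the largest member has 10 non-hydrogen atoms. The reactant `[H]/N=C/[C:2](=C)[N+:5]#[C-:3]` is an acyclic molecule of six non-hydrogen atoms. C2 is an alkene carbon: it carries a double bond to a terminal methylene carbon, a single bond to the carbon of an imine group, and a single bond to N5. That imine carbon bears one hydrogen and is double-bonded to a nitrogen that also bears one hydrogen. N5 and C3 make up an isocyano group: a triple bond joins them, N5 has the formal positive charge and C3 the formal negative charge. C3 has no other neighbour, and C2 bears no hydrogen. In the product `[H]/N=C/[C:2](=C)[C:3]#[N:5]`, a nitrile, the new C2-C3 bond puts a cyano group on C2: C3 now bears C2 and N5, N5 is the terminal atom, and neither carries a formal charge. Counted from the minimum at the reactant end of the path: electronic energies, gas phase, geometries from B3LYP-D3(BJ)/def2-SVP throughout. At B3LYP/def2-SVP this step's barrier is 41.6 kcal/mol, at B3LYP-D3(BJ)/def2-SVP 41.8 kcal/mol: a move by +0.2 kcal/mol. That move has a median of +0.3 kcal/mol in its class (155 steps computed alike) and runs from -0.3 kcal/mol to +0.8 kcal/mol in eight of ten: this step lies inside that span. In the median the class hardly moves, by +0.3 kcal/mol: what matters is the allowance; take the barrier at B3LYP/def2-SVP of a next step computed alike and add the median of its class; the barrier at B3LYP-D3(BJ)/def2-SVP should lie within 0.6 kcal/mol of that: of the steps counted, eight of ten or more bear that out. Left as it stands, this step's 41.6 kcal/mol at B3LYP/def2-SVP lies 0.2 kcal/mol from its barrier at B3LYP-D3(BJ)/def2-SVP; adding the median gives 41.9 kcal/mol and leaves 0.1 kcal/mol: within the allowance. This step belongs to the 155 steps counted.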